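How far does the barrier of the step `CC([NH:4][CH:5]=[O:9])[C:1](N)([OH:8])[CH3:6]>>CC([NH:4][CH:5]([OH:9])[CH3:6])[C:1](N)=[O:8]` move between two kinds of calculation, and what do I allow for on a next step like it?

C5-C6 and O9-H8 have to be made, and C6-C1 and O8-H8 have to be broken. The steps of one class all share one pattern of changing bonds between the same elements; in this step a carbon-carbon bond forms, a hydrogen-oxygen bond forms, a carbon-carbon bond breaks, a hydrogen-oxygen bond breaks, a carbon-oxygen single bond becomes a double bond and a carbon-oxygen double bond becomes a single bond; the members are steps that start from one molecule, taken from two public data sets and computed anew. In the steps of one class the same bonds change and the same ones share an atom; the members have at most 10 non-hydrogen atoms.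

The reactant is one open chain. C1 carries a hydroxyl group made of O8 and H8, an amino group, the methyl carbon C6, and a carbon that bears a methyl group and N4. N4 carries one hydrogen and a formyl group, in which C5 bears one hydrogen and a double bond to O9. The methyl carbon C6 leaves C1 and takes up its new bond at C5, and H8 leaves O8 for O9. C1-O8 rises to a double bond, and C5-O9 drops to a single bond. At the saddle point six of the named atoms, C1, C6, C5, O9, H8 and O8, form a ring, and N4 lies outside it. In the product C1 is an amide carbon, with its amino group and a double bond to O8. C5 now bears a hydroxyl group made of O9 and the former H8, the methyl carbon C6, N4 and its hydrogen.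

Both barriers are electronic energies in the gas phase, counted from the minimum at the reactant end of the path, on geometries from B3LYP-D3(BJ)/def2-SVP. This step's barrier reads 73.1 kcal/mol at B3LYP-D3(BJ)/def2-SVP and 78.6 kcal/mol at ωB97M-V/def2-TZVP, a move by +5.5 kcal/mol. The 178 steps of its class computed alike show +4.3 kcal/mol in the median for that change, eight of ten between +1.9 kcal/mol and +7.0 kcal/mol: this step lies inside that span. With the median of the class added, the barrier at B3LYP-D3(BJ)/def2-SVP met the one at ωB97M-V/def2-TZVP within 2.7 kcal/mol in eight of ten or more of the counted steps; the same sum and allowance serve for a next step computed alike. Taken as it is, this step's barrier at B3LYP-D3(BJ)/def2-SVP misses the one at ωB97M-V/def2-TZVP by 5.5 kcal/mol; the sum with the median, 77.4 kcal/mol, is 1.2 kcal/mol off, within the allowance. The 178 steps counted include this step.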